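We start with what is drawn on the board: `c1ccc([N-:3][N+:1]#[CH:5])cc1.c1csc([CH:2]=[O:6])c1>>c1ccc([N:3]2[N:1]=[CH:5][O:6][C@H:2]2c2cccs2)cc1`. On the left stands a chain of three atoms. C5 carries a hydrogen and is joined by a triple bond to N1, which has the formal plus charge. N3 has the formal minus charge and carries a phenyl group. In the partner, C2 is an aldehyde carbon: it bears a hydrogen, a double bond to O6 and a thiophene ring, attached through the ring carbon next to sulfur.

Now we compare the two sides. C5-O6 forms and N3-C2 forms, and the product holds a five-membered ring of N3, N1, C5, O6 and C2. O6-C2 drops to a single bond, and C5-N1 is drawn as a double bond on the right.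

The step drawn here, read from left to right, is a 1,3-dipolar cycloaddition of a nitrile imine to a carbonyl group.

We have one set of geometries to work with. The saddle point and the minima on both sides are optimised at B3LYP-D3(BJ)/def2-SVP, and every other level here is a single point on those geometries. At the saddle point, the reacting atoms form a ring of five atoms. How high is the barrier to this ring, and what number does each level put on it?

Energies are given in electronic energy at B3LYP-D3(BJ)/def2-SVP in the gas phase, unless something else is named, and a barrier is counted from the separated molecules. The geometry's own level places the saddle point at a 2.0 kcal/mol barrier in electronic energy above the separated molecules at B3LYP-D3(BJ)/def2-SVP in the gas phase. Two of the single points share a method and differ in basis set. The first of them brings a 5.3 kcal/mol barrier in electronic energy above the separated molecules at M06-2X/6-311+G(d,p)//B3LYP-D3(BJ)/def2-SVP in the gas phase. The second brings a 7.7 kcal/mol barrier in electronic energy above the separated molecules at M06-2X/def2-TZVP//B3LYP-D3(BJ)/def2-SVP in the gas phase. On a third method, the calculation has a 4.8 kcal/mol barrier in electronic energy above the separated molecules at PBE0-D3(BJ)/def2-TZVP//B3LYP-D3(BJ)/def2-SVP in the gas phase. The last single point gives a 5.4 kcal/mol barrier in electronic energy above the separated molecules at ωB97X-D/def2-SVP//B3LYP-D3(BJ)/def2-SVP in the gas phase.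

Now we turn to the far end of the path. What separates the two sides of the equation at each level? The geometry's own level has a reaction energy of -47.0 kcal/mol in electronic energy between the separate, relaxed molecules of the two sides at B3LYP-D3(BJ)/def2-SVP in the gas phase. The pair that shares a method comes to a reaction energy of -52.7 kcal/mol in electronic energy between the separate, relaxed molecules of the two sides at M06-2X/6-311+G(d,p)//B3LYP-D3(BJ)/def2-SVP in the gas phase, and to a reaction energy of -51.0 kcal/mol in electronic energy between the separate, relaxed molecules of the two sides at M06-2X/def2-TZVP//B3LYP-D3(BJ)/def2-SVP in the gas phase. The third method yields a reaction energy of -51.2 kcal/mol in electronic energy between the separate, relaxed molecules of the two sides at PBE0-D3(BJ)/def2-TZVP//B3LYP-D3(BJ)/def2-SVP in the gas phase. We close the column with a reaction energy of -55.5 kcal/mol in electronic energy between the separate, relaxed molecules of the two sides at ωB97X-D/def2-SVP//B3LYP-D3(BJ)/def2-SVP in the gas phase.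

Back to the barrier, then, with each single point set against the geometry's own level, in the same order. Taking the pair first, in electronic energy in the gas phase, the change from B3LYP-D3(BJ)/def2-SVP to M06-2X/6-311+G(d,p)//B3LYP-D3(BJ)/def2-SVP raises the barrier, counted from the separated molecules, by 3.3 kcal/mol. For its partner, in electronic energy in the gas phase, the change from B3LYP-D3(BJ)/def2-SVP to M06-2X/def2-TZVP//B3LYP-D3(BJ)/def2-SVP raises the barrier, counted from the separated molecules, by 5.7 kcal/mol. On to the third method: in electronic energy in the gas phase, the change from B3LYP-D3(BJ)/def2-SVP to PBE0-D3(BJ)/def2-TZVP//B3LYP-D3(BJ)/def2-SVP raises the barrier, counted from the separated molecules, by 2.8 kcal/mol. And for the last single point, in electronic energy in the gas phase, the change from B3LYP-D3(BJ)/def2-SVP to ωB97X-D/def2-SVP//B3LYP-D3(BJ)/def2-SVP raises the barrier, counted from the separated molecules, by 3.4 kcal/mol.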